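Start with the groups. The reactant carries an acetate group on one ring carbon and a methyl group on another, and the ring has four members: three carbons and one oxygen. As drawn, the step is `CC(=O)O[C:6]1=[CH:2][C@H:4](C)[O:7]1>>CC(=O)O[C:6](/[CH:2]=[CH:4]/C)=[O:7]`.

Reading the labels, C6 holds the acetate oxygen, the ring oxygen O7 and a double bond to C2. C2 holds one hydrogen beside its two ring neighbours. C4 holds four different groups: the methyl group, one hydrogen, O7 and C2. It is a stereocentre. The acetate group therefore sits on one end of the ring's double bond, and the methyl group sits next to the other end, on the carbon that carries the ring oxygen.

Now the other side of the arrow. The product is an open chain with no ring left, a mixed anhydride, and it has the same atoms as the reactant, so the two are isomers. Go through the changes one at a time. O7-C4 breaks, and this opens the ring. O7-C6 rises to a double bond, so O7 ends up as a carbonyl oxygen on C6. C6-C2 drops to a single bond. C2-C4 rises to a double bond, drawn trans, with the methyl group and C6 on opposite sides. C4 is no longer a stereocentre in the product. The anhydride has two carbonyl groups: one was already there in the acetate group, and the other is new, built from C6 and O7. On the far side of the central oxygen, the acetate group is untouched. The other side is now a four-carbon chain ending in the methyl group.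

What does opening this ring cost?

Each number in a solvent rests on single points at the gas-phase geometries, in electronic energy at B3LYP-D3(BJ)/def2-SVP, and is set against the gas phase; the barrier is counted from the minimum at the reactant end of the path; up to 0.5 kcal/mol counts as about the same. The calculation gives this ring opening a barrier of 19.2 kcal/mol in the gas phase. In the conductor-like model acetonitrile lowers the barrier by 2.2 kcal/mol and toluene lowers it by 1.2 kcal/mol. In SMD acetonitrile lowers the barrier by 1.8 kcal/mol and toluene lowers it by 0.8 kcal/mol. The conductor-like model and SMD lie within 0.5 kcal/mol of each other in the barrier, for each solvent. The charges are IAO charges. The labelled atoms are the ring atoms C2, C4, C6 and O7 as drawn, and at them O7-C4 breaks, O7-C6 and C2-C4 rise to double bonds, and C6-C2 drops to a single bond. The labelled atoms bear 0.17 e more charge, whatever its sign, at the transition state than at the reactant end of the path. Of every 100 steps computed alike whose labelled atoms bear over 0.10 e more charge, signs aside, at the transition state, acetonitrile in the conductor-like model lowers the barrier in 64, leaves it about the same in 20 and raises it in 16: this step is one of the 64 with the lower barrier; in SMD acetonitrile lowers this step's barrier.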